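How much of the old carbon-bromine bond remains at the transition state of this step, and how much of the new carbon-oxygen bond stands there? The step as drawn is `c1(c(C)cc(C)[c:4]([O-:8])c1C)CCCCNCc1ccccc1.[CH3:1][Br:9]>>[c:4]1(c(C)cc(C)c(CCCCNCc2ccccc2)c1C)[O:8][CH3:1].[Br-:9]`. The change drawn is an SN2 attack on an alkyl halide by an aryloxide.

Begin with the structures. In the substrate, O8 carries the negative charge and is bonded to the ring carbon C4. Both ring carbons next to C4 bear a methyl group, and a chain of four methylene groups elsewhere on the ring ends in a nitrogen that bears a benzyl group. In the bromomethane, C1 bears three hydrogens and Br9. One bond has to form, O8-C1, and one has to break, C1-Br9. The nitrogen stands outside both of these bonds.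

What lengths do these two bonds have at the saddle point, beside those in the reactants and the product? The bromomethane has C1-Br9 at 1.97 Å at the path's reactant end. The saddle point shows O8-C1 measuring 2.06 Å and C1-Br9 at 2.33 Å in the transition structure. The product has O8-C1 at 1.44 Å at the product end.

Lengths alone leave a question open: how much bonding do they stand for? Here, GFN2-xTB provided charges and Wiberg bond orders. The transition state has a bond order of 0.32 for O8-C1 in the transition structure and a bond order of 0.56 for C1-Br9. And what of C4-O8, the link between ring and oxygen? The same structure has a bond order of 1.27 for C4-O8.

Which partner gives electrons? The substrate has given up charge at the transition state, and the bromomethane has taken up charge at the transition state.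

One thing remains to be known: how high is the barrier? A neural network potential named OrbMol v2 gave the structures and energies. For the energy, the measure is gas-phase free energy (Grimme's treatment of low modes, 1 atm and 298 K), from the complex of both partners, except where stated. This step has a barrier that comes to 9.6 kcal/mol. The barrier rests on a single starting conformer. The potential approximates ωB97M-V with def2-TZVPD.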